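The forecaster saw the structures, the bonds that change, the level, the medium and the question, and it saw no number from the calculation. The step as drawn is `CS(=O)(=O)[N:2]=[N+:9]=[N-:7].C[C:6]#[CH:1]>>CS(=O)(=O)[n:2]1[n:9][n:7][c:6](C)[cH:1]1`. As drawn, from left to right, this step is a 1,3-dipolar cycloaddition of an azide to an alkyne. In this step, partner A is `CS(=O)(=O)[N:2]=[N+:9]=[N-:7]`, which bears N2, N7 and N9, and partner B is `[CH:1]#[C:6]C`, which bears C1 and C6. N2 carries the sulfonyl group, N7 is the terminal nitrogen of the azide, and N9 stands between them. C1 carries the hydrogen of the alkyne and C6 its methyl group. Two bonds form, N2-C1 and N7-C6. The product is drawn with a five-membered ring.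

The forecaster reasoned that the sulfonyl group would make the azide an electrophilic dipole. It pictured the low-lying acceptor orbital of the azide as larger on N7. The forecaster thought C1 the more nucleophilic and more accessible end of the alkyne. N2-C1 should therefore be the shorter bond at the transition state. N7-C6 was expected to be the longer one, with the methyl group on C6 in its way. For the barrier, the forecaster argued that bending both partners would be the main cost. It reasoned that the orbital match between the sulfonyl azide and the alkyne would ease that cost. The methyl group was thought to raise the donor level of the alkyne a little. The forecaster assumed that bringing two molecules together would add an entropic cost. It concluded that long forming bonds and a strongly exergonic step would place the transition state early on the path.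

From here on, the numbers come from the calculation. Unless something else is named, barriers are counted from the separated molecules and given in free energy (low modes after Grimme, 1 M), in the gas phase, at ωB97M-V/def2-TZVP//B3LYP-D3(BJ)/def2-SVP. The step as a whole carries a -50.7 kcal/mol reaction energy between the separate, relaxed molecules of the two sides, in free energy (low modes after Grimme, 1 M) at ωB97M-V/def2-TZVP//B3LYP-D3(BJ)/def2-SVP in the gas phase. The climb to the transition state comes out as a barrier of 31.0 kcal/mol above the separated molecules, in free energy (low modes after Grimme, 1 M) at ωB97M-V/def2-TZVP//B3LYP-D3(BJ)/def2-SVP in the gas phase. The blind forecast of 26.0 kcal/mol for the barrier in free energy (low modes after Grimme, 1 M) above the separated molecules at ωB97M-V/def2-TZVP//B3LYP-D3(BJ)/def2-SVP in the gas phase proved 5.0 kcal/mol too low.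

The next question is how close the reacting atoms have come. The optimised structure has N2-C1 at 2.18 Å at the transition state; the forecast of 2.15 Å for N2-C1 proved 0.03 Å too short, which counts as a hit. The second distance is N7-C6 at 2.19 Å. The forecast of 2.35 Å for N7-C6 proved 0.16 Å too long. Set side by side, N2-C1 at the transition state, 2.18 Å, and N7-C6, 2.19 Å, are about the same. The path ends with N2-C1 at 1.37 Å at the product end of the path and N7-C6 at 1.37 Å.

The orbitals of the separated partners come next. Partner A has the HOMO of partner A at -8.2 eV at B3LYP-D3(BJ)/def2-SVP and the LUMO of partner A at -2.1 eV at B3LYP-D3(BJ)/def2-SVP. Partner B has the HOMO of partner B at -7.3 eV at B3LYP-D3(BJ)/def2-SVP and the LUMO of partner B at 1.3 eV at B3LYP-D3(BJ)/def2-SVP. Of the two possible pairings, the gap from the HOMO of partner A to the LUMO of partner B at B3LYP-D3(BJ)/def2-SVP, 9.5 eV, is larger than the gap from the HOMO of partner B to the LUMO of partner A at B3LYP-D3(BJ)/def2-SVP, 5.2 eV.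

How much electron density has moved at the transition state, and how much bonding has changed? Bond orders are Wiberg bond orders in the IAO basis and charges are IAO charges, at B3LYP-D3(BJ)/def2-SVP. Between the partners, partner B has given up 0.08 e of charge at the transition state, and partner A has taken up 0.08 e of charge at the transition state. On the azide side, N2 carries -0.53 e on N2 at the reactant end of the path and -0.46 e on N2 at the transition state. On the alkyne side, C1 carries -0.25 e on C1 at the reactant end of the path and -0.18 e on C1 at the transition state. The new contacts show a bond order of 0.28 for N2-C1 and a bond order of 0.30 for N7-C6. Within the partners, the structure has a bond order of 2.17 for N9-N7 and a bond order of 2.53 for C1-C6.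

What remains is the course of the path itself. The path runs in one stage, and along the path N7-C6 and N2-C1 change together. N7-C6 and N2-C1 are about equally far along at the transition state. In numbers, the two forming bonds have made 23% of their change in bond order on average at the transition state. On the position of the transition state along the path, the blind forecast that the transition state would be early holds: the transition state is early.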